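Here is the problem as it is set. Formic acid `O=CO` and methyl vinyl ether `C=COC` combine to one molecule, `C=CO[C@H](O)OC`, by the step `O[CH:2]=[O:9].C=[CH:6][O:7]C>>C=[CH:6][O:9][C@H:2](O)[O:7]C`. How high is the barrier, and what is the reaction energy? The convention for the answer: unless something else is named, an energy here is an electronic energy at B3LYP-D3/TZVP in the gas phase, and a barrier is counted from the separate reactants, each as the data set optimised it on its own. The energies are the RGD1 data set's own, at B3LYP-D3/TZVP; the set assigned the saddle point to this reaction with a trained classifier and reports no path followed from it at a DFT level; bond orders and charges are ours, at B3LYP-D3(BJ)/def2-SVP on the data set's geometries.

Now the solution, and you begin with the drawings. Which bonds change? In the reactants O7 is the ether oxygen, bonded to the vinyl carbon C6 and to a methyl group. O9 is the carbonyl oxygen on C2, and C2 also bears a hydroxy group. In the product O7 is bonded to C2 and O9 is bonded to C6. So O7-C2 forms, C6-O9 forms and C6-O7 breaks, while C2-O9 drops to a single bond. What shape does that give the saddle point? Count the atoms: C6, O7, C2 and O9 close a ring of four.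

How high would you put the barrier with only the drawings before you? The forecaster reasoned that a four-membered exchange of this kind brings its orbitals together side by side and not head-on, so it expected a costly step. The forecaster thought the hydroxy group on C2 should make the carbonyl carbon reluctant to take up a nucleophile. The forecaster judged the vinylic carbon-oxygen bond to be a strong one, and it reasoned that breaking it would add to the cost. The product, a carbon with three oxygens, was expected to give no strong pull.

For this step the calculation gives a 60.3 kcal/mol barrier in electronic energy at B3LYP-D3/TZVP in the gas phase (above the separate reactants, each as the data set optimised it on its own). On the height, then: the blind forecast of 49.0 kcal/mol for the barrier in electronic energy at B3LYP-D3/TZVP in the gas phase (above the separate reactants, each as the data set optimised it on its own) came out 11.3 kcal/mol too low. Between the two sides the calculation gives a reaction energy of 3.1 kcal/mol in electronic energy at B3LYP-D3/TZVP in the gas phase (between the molecules of the two sides, each as the data set optimised it on its own). For the way back it gives a reverse barrier of 57.2 kcal/mol in electronic energy at B3LYP-D3/TZVP in the gas phase (above the product as the data set optimised it on its own).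

Next question: what does the four-membered ring look like at the saddle point? The forecaster pictured an ether oxygen adding to an electrophilic carbonyl carbon, so it expected the new bond from O7 to be somewhat further advanced than the cleavage. The forecaster expected both contacts to be stretched beyond a full bond yet clearly engaged.

The geometry of the calculation shows 1.59 Å for O7-C2 and 1.82 Å for C6-O9 and 1.71 Å for C6-O7 at the transition state. On the forming bond: the forecast of 1.90 Å for O7-C2 came out 0.31 Å too long. On the breaking bond: the forecast of 1.95 Å for C6-O7 came out 0.24 Å too long.

How far has each bond changed? You need a definition here: by bond order is meant the Wiberg bond order in the IAO basis, by charge the IAO charge, at B3LYP-D3(BJ)/def2-SVP on the data set's geometries. With that in hand, O7-C2 has made 68% of its change in bond order at the transition state, C6-O9 has made 46% of its change in bond order, and C6-O7 has made 49% of its change in bond order. At C6, where one oxygen replaces the other, C6-O7 and C6-O9 are about equally far along at the transition state. What of the old carbonyl bond? The calculation finds a C2-O9 bond order of 1.20 at the transition state. And where does the saddle point stand between the two sides? The calculation's reading is that the transition state is central, with a synchronicity of 0.88 at the transition state.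

The answer: a barrier of 60.3 kcal/mol in electronic energy at B3LYP-D3/TZVP in the gas phase (above the separate reactants, each as the data set optimised it on its own); a reaction energy of 3.1 kcal/mol in electronic energy at B3LYP-D3/TZVP in the gas phase (between the molecules of the two sides, each as the data set optimised it on its own).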